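What has to be broken and what has to be made to get from the left side to the right side of `C[C@]1([N+](=O)[O-])C[C@@:2]2(C)[N:1]=[CH:4][C@@H:9]1[N:7]=[N:6]2>>C[C@]1([N+](=O)[O-])C[C:2](C)=[N:1][CH:4]=[CH:9]1.[N:7]#[N:6]`?

Two bonds break, C2-N6 and N7-C9, and the bonds that are made are made between neighbours joined on the left already. As drawn, from left to right, this step is a retro-Diels-Alder loss of dinitrogen from the bicyclic adduct of an azine and an alkene. The left side is one neutral bicyclic molecule with C2 and C9 as its bridgeheads. Three bridges of two atoms each link them: N1 and C4, joined by a double bond; N6 and N7, joined by a double bond; and a methylene carbon bonded to a carbon that carries a methyl group and a nitro group. C2 also carries a methyl group of its own, and C9 carries one hydrogen. The right side holds two molecules. One is dinitrogen, made of N6 and N7, and N6-N7 rises to a triple bond. The other is a six-membered ring of C2, N1, C4, C9 and the two carbons of the third bridge. In that ring C2-N1 rises to a double bond, C9-C4 rises to a double bond, and C4-N1 drops to a single bond.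

A reaction energy is the difference between the separate, relaxed molecules of the two sides; all energies are electronic energies in the gas phase; both levels are run on one set of geometries, from B3LYP-D3(BJ)/def2-SVP. From B3LYP-D3(BJ)/def2-SVP to ωB97M-V/def2-TZVP this step's reaction energy goes from -34.0 kcal/mol to -36.7 kcal/mol; that is a shift of -2.7 kcal/mol. In this class, with 538 steps counted, the same change of level shifts the reaction energy by -3.1 kcal/mol in the median, by -3.6 kcal/mol to -2.4 kcal/mol in eight of ten; among those counted, this step lies inside that span. For a further step of this class, take 3.1 kcal/mol off the value at B3LYP-D3(BJ)/def2-SVP, and the result estimates its reaction energy at ωB97M-V/def2-TZVP, usually to within 0.7 kcal/mol, that span's farthest reach from its median; the margin tells how well the one level can stand in for the other in this class, not how accurate either is. Applied to this step, the rule turns -34.0 kcal/mol into -37.1 kcal/mol (less 3.1 kcal/mol); the value computed at ωB97M-V/def2-TZVP is -36.7 kcal/mol; the difference, 0.4 kcal/mol, is inside the margin.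

How often such an estimate holds was counted on some computed cases of the class; for further cases it may hold less often.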